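Notes to self on the pair `C[C@@H:5]([CH3:8])[Se@@:7](C)=[O:3]>>C[CH:5]=[CH2:8].C[Se:7][OH:3]` and `C[Se@:7]([CH2:5][CH3:8])=[O:3]>>[CH2:8]=[CH2:5].C[Se:7][OH:3]`. Reading the drawings: Se7 carries a methyl group, O3 and the carbon C5. C5 is bonded to C8, and C8 holds H8. In the isopropyl member C5 bears an extra methyl group; in the ethyl member that place is taken by a hydrogen. The changed group sits directly on C5, an atom that gives up a bond. It is one atom away from Se7 and from C8.

What has to happen, as drawn: H8-O3 forms, H8-C8 breaks, C5-Se7 breaks, Se7-O3 drops to a single bond, and C8-C5 rises to a double bond. The five reacting atoms form a ring at the transition state. The products are an alkene, `C=CC` or `C=C`, plus `C[Se]O`.

Questions before any numbers. How high is each barrier, and how far apart are the two? How far has the bond at the substituted carbon come at the saddle point? What charge sits on C5 and on Se7? Where does each step end in energy?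

A convention to fix: what follows is electronic energy at M06-2X/def2-TZVP on geometries from B3LYP-D3(BJ)/def2-SVP in the gas phase wherever nothing else is named, with each barrier counted from the reactant at its lowest located minimum. At this level, the barrier for the isopropyl member, 25.2 kcal/mol, and that for the ethyl member, 25.5 kcal/mol, are about the same. For the gap itself, the calculation gives that the barrier of the ethyl member and that of the isopropyl member lie 0.3 kcal/mol apart, which counts as about the same.

Now the transition states. Note that by bond order is meant the Wiberg bond order in the IAO basis, by charge the IAO charge, at B3LYP-D3(BJ)/def2-SVP. C5-Se7 is the bond to ask about at the start of the list. At this level, C5-Se7 has made 48% of its change in bond order at the transition state of the isopropyl member, and C5-Se7 has made 46% of its change in bond order at the transition state of the ethyl member. Within the isopropyl member, the calculation gives that H8-O3, H8-C8 and C5-Se7 are about equally far along at the transition state of the isopropyl member. Within the ethyl member, H8-O3 and C5-Se7 are about equally far along at the transition state of the ethyl member, and at the transition state of the ethyl member, H8-C8 and H8-O3 are about equally far along. As for position along the path, the calculation gives that the transition state is central in both members. Side by side, at this level the two members are about the same in the share of its change in bond order that H8-O3 has made, the share of its change in bond order that H8-C8 has made, the share of its change in bond order that C5-Se7 has made, the charge on H8, the charge on C8 and the charge on O3, all at the transition state.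

Then the charges on the two atoms of the bond to selenium. For the carbon, the calculation gives that the charge on C5 at the transition state of the isopropyl member, -0.09 e, is more positive than that at the transition state of the ethyl member, -0.26 e. For selenium, the charge on Se7 at the transition state of the isopropyl member, 0.68 e, is more negative than that at the transition state of the ethyl member, 0.71 e.

Where does each step end? At this level, the reaction energy in electronic energy between the separate, relaxed molecules of the two sides at M06-2X/def2-TZVP//B3LYP-D3(BJ)/def2-SVP in the gas phase for the ethyl member, 4.2 kcal/mol, is higher than that for the isopropyl member, 2.8 kcal/mol.

One more check, at the level of the geometries: the calculation gives that the barrier at B3LYP-D3(BJ)/def2-SVP for the isopropyl member, 17.8 kcal/mol, is lower than that for the ethyl member, 18.9 kcal/mol.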